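Start with the groups on the reacting atoms in `CC(=O)[N-:6]/[N+:4](C)=[N:5]/C.CC[C:8]#[C:7]C>>CC[C:8]1=[C:7](C)[N:6](C(C)=O)[N:4](C)[N:5]1C`. The step drawn here, read from left to right, is a 1,3-dipolar cycloaddition of an azimine to an alkyne. In the azimine, N6 at one end of the three-nitrogen chain carries an acetyl group and the formal negative charge. N4 in the middle carries a methyl group and the formal positive charge. N5 at the other end carries a methyl group of its own and is joined to N4 by the drawn double bond. The alkyne has different groups at its two carbons: C7 carries a methyl group, C8 an ethyl group. Two bonds form, N5-C8 and N6-C7, pairing the methyl-bearing end nitrogen with the ethyl-bearing carbon and the acetyl-bearing nitrogen with the methyl-bearing carbon. N5-N4 drops to a single bond. C8-C7, drawn triple in the alkyne, is drawn double in the product. The formal charges on N4 and N6 are absent from the drawn product. At the saddle point the reacting atoms form a ring of five atoms. The product is a neutral five-membered ring of three adjacent nitrogens and two carbons. Every barrier here is an electronic energy at B3LYP-D3(BJ)/def2-SVP; a barrier is counted from the separated molecules; the geometries are those optimised in the gas phase, and a solvent model enters by single-point energies on them. For this step a barrier of 6.4 kcal/mol in the gas phase stands beside one of 8.8 kcal/mol in a conductor-like polarizable continuum model of toluene: a change of +2.4 kcal/mol. Taking the 406 counted steps of the class together, the median shift of the barrier is +2.0 kcal/mol; eight of ten lie between +0.8 kcal/mol and +3.3 kcal/mol; this step, itself counted, lies within that span. As for a further step of this class, add 2.0 kcal/mol to its barrier in the gas phase to estimate the one in the conductor-like model of toluene; that estimate has a margin of 1.3 kcal/mol (so far does the span reach from its median); no error of a continuum model is in that margin, only the spread of the shift; the margin of this class is larger than half of its median shift (1.3 kcal/mol against 2.0 kcal/mol): in eight of ten counted steps the barrier shifts the same way, by +0.8 kcal/mol at one end and +3.3 kcal/mol at the other. Carried out on this step, the rule gives 6.4 kcal/mol plus 2.0 kcal/mol, that is 8.4 kcal/mol, beside 8.8 kcal/mol computed in the conductor-like model of toluene, so that 0.4 kcal/mol lies between the two, inside the margin; with nothing added the gap would be 2.4 kcal/mol.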